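The forecaster reasoned from structures alone, and its first thought would be to ask which carbon meets which. I write the drawing down: `C=C/[CH:3]=[N+:2](\C)[CH2-:7].C[C:8]#[C:5]C=O>>C=C[C@H:3]1[N:2](C)[CH2:7][C:8](C)=[C:5]1C=O`.

As drawn, from left to right, this step is a 1,3-dipolar cycloaddition of an azomethine ylide to an alkyne.

Partner A is `C=C/[CH:3]=[N+:2](/[CH2-:7])C`, which bears N2, C3 and C7, and partner B is `C[C:8]#[C:5]C=O`, which bears C5 and C8.

I read the labels one at a time. C3 bears the vinyl group. C7 is a bare methylene end with a formal minus charge. N2 bears a methyl group and a formal plus charge, and it stands between them. C5 bears the aldehyde group. C8 bears a methyl group. Two bonds form: C3-C5 and C7-C8. The ring of the product holds five atoms: N2, C3, C5, C8 and C7. I am sure of that much.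

Now I follow what the forecaster would say. The forecaster judged C8 to be the electrophilic carbon, since attack there would push negative charge onto the aldehyde group and its oxygen. It reasoned that the vinyl group would spread the ylide charge at C3. The forecaster expected the methylene end C7 to be the more nucleophilic terminus. So C7-C8 should be clearly the shorter bond at the transition state, and C3-C5 should stay the longer one. The forecaster argued that the two partners were well matched. It expected a low barrier from the complex for that reason. It reasoned that the transition state should come early with both forming bonds still long.

That is the whole forecast. Now I go to the calculation, one item at a time.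

I fix on the saddle point. The optimised structure has a single imaginary frequency of 234i cm-1. The path runs in two stages through a single transition state, with no minimum between them.

I take the bond at the methylene end next. The saddle point has C7-C8 at 2.35 Å at the transition state. The forecast of 2.22 Å for C7-C8 was 0.13 Å too short, which counts as a hit.

Then the bond at the vinyl end. In the calculation I find C3-C5 at 2.92 Å. The forecast of 2.60 Å for C3-C5 was 0.32 Å too short.

I want a scale for these two lengths. The path ends with C7-C8 at 1.51 Å at the product end of the path and C3-C5 at 1.52 Å.

Lengths are settled, and bond orders come next. The charges are IAO charges and the bond orders are of Wiberg's kind, in the IAO basis, at B3LYP-D3(BJ)/def2-SVP. The new bonds stand at a C7-C8 bond order of 0.24 at the transition state and a C3-C5 bond order of 0.07. Now I check the bonds already present. Beside them stand a C3-N2 bond order of 1.34, a C5-C8 bond order of 2.50 and an N2-C7 bond order of 1.32.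

What does the motion at the saddle point look like? C7-C8 makes up 98% of the stretching of the two forming bonds in the imaginary mode. C3-C5 makes up 2% of the stretching of the two forming bonds in the imaginary mode. Along the path C7-C8 changes before C3-C5.

How far have the new bonds come? C7-C8 has covered 20% of the way to its product bond order at the transition state. C3-C5 has covered 6% of the way to its product bond order. On average the two forming bonds stand at 13% of their change in bond order. As to the place of the saddle point on the path, the blind forecast that the transition state would be early holds: this is an early transition state.

I move on to the energies. What follows is electronic energy at ωB97M-V/def2-TZVP on geometries from B3LYP-D3(BJ)/def2-SVP in the gas phase wherever nothing else is named, with each barrier counted from the complex of the two partners.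

The frontier orbitals come before the climb. The gap from the HOMO of partner B to the LUMO of partner A at B3LYP-D3(BJ)/def2-SVP, 6.5 eV, is larger than the gap from the HOMO of partner A to the LUMO of partner B at B3LYP-D3(BJ)/def2-SVP, 2.3 eV.

And the charge between the partners? Partner A has given up 0.26 e of charge at the transition state, and partner B has taken up 0.26 e of charge at the transition state.

Reaching the saddle shape has a price for each partner. The electronic distortion energy of partner B at B3LYP-D3(BJ)/def2-SVP in the gas phase, 5.9 kcal/mol, is larger than that of partner A, 3.2 kcal/mol. Against that price I set an electronic interaction energy of -18.1 kcal/mol between the two distorted partners at the transition state at B3LYP-D3(BJ)/def2-SVP in the gas phase.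

The step as a whole has a reaction energy in electronic energy between the minima at the two ends of the path at ωB97M-V/def2-TZVP//B3LYP-D3(BJ)/def2-SVP in the gas phase that comes to -77.4 kcal/mol.

One number remains, the climb itself. The barrier in electronic energy above the complex of the two partners in the gas phase, always with the saddle point and the minima on both sides as optimised at B3LYP-D3(BJ)/def2-SVP, comes to 1.5 kcal/mol at B3LYP-D3(BJ)/def2-SVP, 1.8 kcal/mol at B3LYP/6-31G(d), 0.5 kcal/mol at B3LYP-D3(BJ)/6-31G(d), 1.8 kcal/mol at B3LYP-D3(BJ)/def2-TZVP and 2.7 kcal/mol at ωB97M-V/def2-TZVP. The blind forecast of 7.0 kcal/mol for the barrier in electronic energy above the complex of the two partners at ωB97M-V/def2-TZVP//B3LYP-D3(BJ)/def2-SVP in the gas phase was 4.3 kcal/mol too high.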